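Question: the six-membered ring `C1COCOC1` can react at a methylene group next to oxygen in two ways; which bonds change in each channel, what does each saddle point look like, and what barrier does each channel have?

Read the reactant as drawn. The ring holds two oxygen atoms with one methylene group between them, and a chain of three methylene groups closes the ring on the other side. Both channels act on a methylene carbon that is bonded to a ring oxygen and to the middle methylene of that chain.

Channel 1 is `C1OC[CH2:9][CH2:7][O:6]1>>C(OC[CH3:9])[O+:6]=[CH-:7]`. Here the reacting carbon is C7, its oxygen neighbour is O6 and its carbon neighbour is C9. C9-H7 forms, C7-H7 breaks and C9-C7 breaks. The ring is opened in the product: C9 is the carbon of a terminal methyl group, and C7 keeps one hydrogen, carries a formal negative charge and is drawn with a double bond to O6, which carries the formal positive charge.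

Channel 2 is `C1C[CH2:4][O:10]CO1>>C1C[C-:4]=[O+:10]CO1.[H][H]`. Here the reacting carbon is C4 and its oxygen neighbour is O10. H4a-H4b forms, C4-H4a breaks and C4-H4b breaks. The ring stays closed in the product; C4 bears no hydrogen, has a formal negative charge and is drawn doubly bonded to the positively charged O10, and dihydrogen lies beside it in the same optimised structure.

In each channel three of the named atoms form a ring at the transition state, and the carbon-oxygen bond lies outside it. What is open: how long are the changing bonds at each saddle point, what share of its change has each made, and how high is each barrier?

Take channel 1. The saddle point shows lengths of 1.30 Å for C9-H7 and 1.25 Å for C7-H7 and 2.18 Å for C9-C7 at the transition state of channel 1. On the two bonds to the hydrogen H7: C7-H7 at the transition state of channel 1, 1.25 Å, is shorter than C9-H7, 1.30 Å. A word on the measure used next: bond orders are Wiberg bond orders in the IAO basis, at B3LYP-D3(BJ)/def2-SVP on the data set's geometries. By that measure C9-H7 has made 41% of its change in bond order at the transition state of channel 1, and C7-H7 has made 43% of its change in bond order. For the ring bond, C9-C7 has made 48% of its change in bond order.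

Take channel 2. Its saddle point has lengths of 0.87 Å for H4a-H4b and 1.35 Å for C4-H4a and 1.83 Å for C4-H4b at the transition state of channel 2. On the two bonds from C4 to hydrogen: C4-H4a at the transition state of channel 2, 1.35 Å, is shorter than C4-H4b, 1.83 Å. In bond order, H4a-H4b has made 51% of its change in bond order at the transition state of channel 2, and C4-H4a has made 53% of its change in bond order. For the other hydrogen, C4-H4b has made 59% of its change in bond order. The calculation adds that C4-H4a and H4a-H4b are about equally far along at the transition state of channel 2.

Where does each saddle point stand between its two sides? In the computed bond orders the transition state is central in both channels.

Now the energies. Throughout, energies are given in electronic energy at ωB97X-D3/def2-TZVP in the gas phase, unless something else is named, and a barrier is counted from the reactant as the data set optimised it. The energies at ωB97X-D3/def2-TZVP are those of the data set of Grambow, Pattanaik and Green; the set checked for each saddle point that the motion of the imaginary mode fits the bonds that change and reports no path followed down from any of them; bond orders, charges and any energy named at B3LYP-D3(BJ)/def2-SVP are ours, on the data set's geometries. How do the two product sides compare? In the computed energies, the reaction energy in electronic energy at ωB97X-D3/def2-TZVP in the gas phase (between the two sides as the data set optimised them) on channel 2, 82.1 kcal/mol, is higher than that on channel 1, 71.5 kcal/mol.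

How high are the barriers? From the common reactant, going from channel 1 to channel 2 raises the barrier in electronic energy at ωB97X-D3/def2-TZVP in the gas phase (above the reactant as the data set optimised it) by 2.6 kcal/mol, from 91.3 kcal/mol to 93.9 kcal/mol. No winner is named among these channels: the data set holds further channels from this reactant that are not told here.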